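`[RhH:5]<-1(<-[C-]#[O+])(<-[P](C2CCCCC2)(C2CCCCC2)C2CCCCC2)(<-[CH2:2]=[CH:4]1C[C@@]1(CC=C)[C@H](NCc2ccccc2)COC1=O)<-[C-:3]#[O+]`

The organic partner is a five-membered lactone whose quaternary ring carbon, next to the carbonyl, carries a free allyl group and the allyl chain whose end alkene, C2-C4, sits on Rh5: `[RhH:5]<-1(<-[C-]#[O+])(<-[P](C2CCCCC2)(C2CCCCC2)C2CCCCC2)(<-[CH2:2]=[CH:4]1C[C@@]1(CC=C)[C@H](NCc2ccccc2)COC1=O)<-[C-:3]#[O+]>>[Rh:5](<-[P](C1CCCCC1)(C1CCCCC1)C1CCCCC1)([C@@H:4](C[C@]1(CC=C)C(OC[C@H]1NCc1ccccc1)=O)[CH3:2])(<-[C-]#[O+])<-[C-:3]#[O+]`. The ring oxygen joins the carbonyl carbon to a ring methylene, and a benzylamino group stands on the ring carbon beside that methylene. A neural network potential named OrbMol v2 yielded both energies and geometries. An arrow in the drawing marks a ligand atom that lends electrons to the metal, and arrows from neighbouring carbons stand together for one side-on hold. In the starting complex Rh5 carries tricyclohexylphosphine and two carbon monoxide ligands, and H5 sits on the metal as a hydride. C3 marks the carbon of one carbon monoxide ligand. The drawing shows an insertion of an alkene into a rhodium-hydrogen bond that gives the branched alkyl. In the drawing C2-H5 forms while Rh5-H5 and Rh5-C2 break. C4 keeps its hold on Rh5, and C2 ends as a methyl group on C4. In the end form, Rh5 holds the phosphine, both carbon monoxide ligands and C4. The lactone ring, the free allyl group and the benzylamino group ride along unchanged.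

The drawing leaves several matters open. How does the alkene stand against the bond from Rh5 to H5 at the start? How far has H5 travelled at the transition state, and how much of the alkene bond remains there? At what angle does H5 sit between Rh5 and C2? What does the passage cost, and where does the end form lie against the start?

The alkene starts turned across the bond from Rh5 to H5 and must line up on the way. Rh5-H5 is 1.56 Å in the first minimum and 1.62 Å in the transition structure, while C2-H5 is 1.58 Å at the saddle and 1.09 Å in the second minimum. At the transition state Rh5-C2 reads 2.26 Å, and Rh5-C4 is 2.16 Å in the transition structure. The angle C4-Rh5-H5 is 75° at the saddle point, and at the saddle point the angle Rh5-H5-C2 comes to 90°. Along the carbon chain and on the carbon monoxide ligand, the distances read as follows. C4-C2 reads 1.43 Å at the transition state, against 1.38 Å in the first minimum and 1.54 Å in the second minimum. Rh5-C3 is 1.92 Å in the first minimum and 1.96 Å in the transition state.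

The energies come next. OrbMol v2 approximates ωB97M-V/def2-TZVPD, and a small network trained at that level on like steps corrected the electronic energies. This step has a climb and a net change to report. Gas-phase electronic energy is meant, measured from the starting form. The passage through the transition state costs a 14.3 kcal/mol barrier. The barrier rests on one starting conformer. The end minus the start is 0.4 kcal/mol, too little to call one the lower. One arrangement of the ligands was computed. The electronic energies contain no zero-point energy, while a hydrogen moves in this step.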